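Exam question: follow the step `CC[N:2]=[N+:4]=[N-:3].C/[CH:7]=[CH:5]/OC(F)(F)F>>CC[N:2]1[N:4]=[N:3][C@H:7](C)[C@H:5]1OC(F)(F)F` along its path, from the reactant end to the product end, and state where its transition state lies and how high its barrier is.

Answer: N2-C5 and N3-C7 are the two bonds that have to be made. No pair of atoms bonded on the left comes apart on the right. C5-C7 drops to a single bond, and N2-N4 drops to a single bond.

On the left, N2, N4 and N3 form a chain of three nitrogens: N2 bears the ethyl group, N4 the formal positive charge and N3 the formal negative charge. In the alkene, C5 bears an oxygen that carries the trifluoromethyl group, and C7 bears a methyl group; each of these two carbons also holds one hydrogen. On the right, the formal charges are gone. N2 is joined to C5 and N3 to C7, so a ring of five atoms closes: N2, N4, N3, C7 and C5. The ethyl group stays on N2, the oxygen stays on C5 and the methyl group stays on C7, while N4 and N3 are drawn with a double bond on both sides.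

As drawn, from left to right, this step is a 1,3-dipolar cycloaddition of an azide to an alkene. Along the path the bonds change in one stage.

The path can now be followed from the reactant end. The charges are IAO charges and the bond orders are of Wiberg's kind, in the IAO basis. Unless the sentence names something else, read every energy as electronic energy at B3LYP-D3(BJ)/def2-SVP in the gas phase and every barrier as measured from the complex of the two partners.

The atom pairs to look at are N2 with C5 and N3 with C7: once 3% of the stretch of the path in which the bonds change lies behind, the electronic energy at B3LYP-D3(BJ)/def2-SVP in the gas phase has come to 11.1 kcal/mol above the complex of the two partners; N2-C5 measures 2.47 Å (bond order 0.07), N3-C7 measures 2.55 Å (0.06).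

Where does the transition state lie? The transition state comes at 41% of the stretch of the path in which the bonds change.

How high does it stand? In the calculation, the transition state carries a barrier that comes to 20.6 kcal/mol above the complex of the two partners, in electronic energy at B3LYP-D3(BJ)/def2-SVP in the gas phase. Beside it stands a barrier that comes to 25.2 kcal/mol above the complex of the two partners, in electronic energy at ωB97M-V/def2-TZVP//B3LYP-D3(BJ)/def2-SVP in the gas phase.

How far have the two forming bonds come at that point? Early or late is judged here by the bond orders: on average the two forming bonds have come 34% of their way at the transition state (early under 40%, late over 60%), which makes it early; the place on the way, in per cent of the stretch, is a second measure.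

Next, the atoms to look at are again N2, C5, N3 and C7: once 98% of the stretch of the path in which the bonds change lies behind, the electronic energy at B3LYP-D3(BJ)/def2-SVP in the gas phase has come to 17.5 kcal/mol below the complex of the two partners; N2-C5 measures 1.55 Å (bond order 0.94), N3-C7 measures 1.55 Å (0.94).

From the point at 98% of that stretch the energy has 7.9 kcal/mol yet to fall to the minimum at the product end of the path. The calculation finds a reaction energy that comes to -25.4 kcal/mol between the minima at the two ends of the path, in electronic energy at B3LYP-D3(BJ)/def2-SVP in the gas phase.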